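In `CC(C)/[CH:1]=[S+:9]/[O-:5].c1coc([CH:2]=[CH2:7])c1>>CC(C)[C@@H:1]1[S:9][O:5][C@H:2](c2ccco2)[CH2:7]1` I have to make C1-C7 and O5-C2. C1-S9 drops to a single bond, and C7-C2 drops to a single bond. S9 stays bonded to both C1 and O5. I walk round the new ring in the drawn product: C1, S9, O5, C2, C7, and back to C1. That ring has five atoms. C1 carries the isopropyl group. C7 is the methylene end of the alkene. C2 carries the varied group.

That drawing is the 2-furyl member, with `[CH2:7]=[CH:2]c1ccco1` as the alkene. The pentafluorophenyl member takes `[CH2:7]=[CH:2]c1c(F)c(F)c(F)c(F)c1F` in its place. Its partner is `CC(C)/[CH:1]=[S+:9]/[O-:5]` as well. Nothing else differs. The change sits directly on C2, an atom of the forming bond O5-C2. I now have my questions. What does the change do to the barrier? Which new bond has come further in each member? Where does each step end?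

I fix the convention now: energies are given in electronic energy at ωB97M-V/def2-TZVP//B3LYP-D3(BJ)/def2-SVP in the gas phase, unless something else is named, and a barrier is counted from the separated molecules. Now the barrier. Going from the 2-furyl member to the pentafluorophenyl member raises the barrier in electronic energy above the separated molecules at ωB97M-V/def2-TZVP//B3LYP-D3(BJ)/def2-SVP in the gas phase by 2.5 kcal/mol, from 13.9 kcal/mol to 16.4 kcal/mol. I want the second pair of barrier values as well. The barrier in electronic energy above the separated molecules at B3LYP-D3(BJ)/def2-SVP in the gas phase for the 2-furyl member, 3.0 kcal/mol, and that for the pentafluorophenyl member, 3.8 kcal/mol, are about the same.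

Now I take the transition states, one bond at a time. The bond orders are of Wiberg's kind, in the IAO basis and the charges are IAO charges, at B3LYP-D3(BJ)/def2-SVP. I start at the changed carbon, with O5-C2 set against C1-C7. At the transition state of the 2-furyl member, O5-C2 is less advanced than C1-C7. I turn to the fluorinated ring. At the transition state of the pentafluorophenyl member, C1-C7 is further along than O5-C2. How far have the two new bonds come on average? The mean share of their change in bond order that the two forming bonds have made at the transition state of the pentafluorophenyl member, 35%, is larger than that at the transition state of the 2-furyl member, 28%. I note the position on the path too: the transition state is early in both members. How evenly do the two bonds change? The synchronicity at the transition state of the pentafluorophenyl member, 0.67, is larger than that at the transition state of the 2-furyl member, 0.44.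

Now the charges, atom by atom. I begin on C2, the carbon that carries the group. The charge on C2 at the transition state of the 2-furyl member, -0.13 e, is more negative than that at the transition state of the pentafluorophenyl member, -0.08 e. I move to C7, the methylene end. The charge on C7 at the transition state of the 2-furyl member, -0.27 e, and that at the transition state of the pentafluorophenyl member, -0.29 e, are about the same. I cross to C1, its partner in the new bond. The charge on C1 at the transition state of the 2-furyl member, -0.30 e, is more negative than that at the transition state of the pentafluorophenyl member, -0.26 e.

Where does each step end? The reaction energy in electronic energy between the separate, relaxed molecules of the two sides at ωB97M-V/def2-TZVP//B3LYP-D3(BJ)/def2-SVP in the gas phase for the 2-furyl member, -32.8 kcal/mol, is higher than that for the pentafluorophenyl member, -34.9 kcal/mol.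

One atom remains: O5, the oxygen that meets C2. The charge on O5 at the transition state of the 2-furyl member, -0.78 e, is more negative than that at the transition state of the pentafluorophenyl member, -0.73 e. Does the charge on O5 go along with the barrier here?

In this pair the lower barrier in electronic energy above the separated molecules at ωB97M-V/def2-TZVP//B3LYP-D3(BJ)/def2-SVP in the gas phase goes with the more negative charge on O5 at the transition state.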